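Look at which groups sit on the reacting atoms, and start from the drawing: `COC(=O)[C:2]#[N+:6][N-:7]C.COC(=O)OC[C:3]#[CH:9]>>COC(=O)OC[c:3]1[n:7](C)[n:6][c:2](C(=O)OC)[cH:9]1`. The step drawn here, read from left to right, is a 1,3-dipolar cycloaddition of a nitrile imine to an alkyne. What is the molecule `C[N-:7][N+:6]#[C:2]C(=O)OC`? It is the nitrile imine, a chain of C2, N6 and N7. C2 carries a methyl ester group and is joined to N6 by a triple bond. N6 bears the formal positive charge, and N7 bears the formal negative charge and a methyl group. And the molecule `[CH:9]#[C:3]COC(=O)OC`? It is the alkyne, a methyl carbonate of propargyl alcohol. C9 is the terminal carbon and carries a hydrogen. C3 carries a methylene group, and the oxygen on that methylene leads on to the carbonate group.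

What stands on the right? One molecule, `COC(=O)OC[c:3]1[cH:9][c:2](C(=O)OC)[n:6][n:7]1C`, a pyrazole: a five-membered ring of three carbons and two adjacent nitrogens, with no formal charges. Which bonds are gone? None breaks: C2-N6 and C9-C3, both drawn triple on the left, stand as ring bonds on the right. Which bonds are new? There are two, each joining an atom of the nitrile imine to an atom of the alkyne. C2-C9 links the carbon with the ester group to the terminal carbon with its hydrogen. N7-C3 links the methylated nitrogen to the carbon with the methylene group.

Each reaction energy is taken between the separate, relaxed molecules of the two sides; electronic energies in the gas phase are used throughout; one set of geometries, optimised at B3LYP-D3(BJ)/def2-SVP, serves both levels. The reaction energy of this step is -118.0 kcal/mol at B3LYP-D3(BJ)/def2-SVP, -108.3 kcal/mol at B3LYP-D3(BJ)/def2-TZVP; the shift is +9.7 kcal/mol. Over 384 counted steps of this class, the same change of level shifts the reaction energy by +8.7 kcal/mol in the median, by +7.9 kcal/mol to +10.2 kcal/mol in eight of ten; this step is among those counted and lies inside that span. Given a further step of the class, add 8.7 kcal/mol to the value at B3LYP-D3(BJ)/def2-SVP, and the result estimates that step's reaction energy at B3LYP-D3(BJ)/def2-TZVP, allowing 1.5 kcal/mol, that span's farthest reach from its median; the margin tells how well the one level can stand in for the other in this class, not how accurate either is. This step by the rule: -118.0 kcal/mol plus 8.7 kcal/mol comes to -109.3 kcal/mol; the calculation at B3LYP-D3(BJ)/def2-TZVP has -108.3 kcal/mol; the two values lie 1.0 kcal/mol apart, inside the margin.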